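`C[C:1]1(C)[C:5](=O)[O:6][C@H:3]1c1ccccc1Cl`

The structures as drawn put two methyl groups on C1 and, on C3, one hydrogen and a benzene ring that carries chlorine at an ortho position: `C[C:1]1(C)[C:5](=O)[O:6][C@H:3]1c1ccccc1Cl>>C[C:1](C)=[C:5]=O.Clc1ccccc1[CH:3]=[O:6]`. The step drawn here, read from left to right, is a [2+2] cycloreversion of a beta-lactone to a ketene and a carbonyl compound.

The reactant holds a four-membered ring of three carbons and one oxygen: C1 is bonded to C3 and to C5, and O6 links C5 to C3. C5 is the carbonyl carbon of the lactone, and its exocyclic oxygen bears no label, its double bond to C5 being drawn on both sides of the arrow. C1 is a quaternary carbon, with the two methyl groups and the ring bonds as its four substituents, and it carries no hydrogen. C3 is the only ring atom with a hydrogen and the only stereocentre drawn. The chlorine sits on the benzene carbon adjacent to the one bonded to C3, and it stands outside the ring of the lactone. No bond to the methyl groups, the chlorine, the benzene ring or the hydrogen on C3 forms or breaks as drawn.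

The changes lie in the lactone ring. C1-C3 breaks and O6-C5 breaks; these two bonds share no atom, and the ring parts into two molecules. C1-C5 rises to a double bond in dimethylketene, where C5 now bears two double bonds, one to C1 and one to its unlabelled oxygen. C3-O6 rises to a double bond in ortho-chlorobenzaldehyde, where C3 is a stereocentre no longer and O6 bears C3 alone.

Electronic energies in the gas phase, barriers from the reactant at its lowest located minimum; both levels on geometries from B3LYP-D3(BJ)/def2-SVP. -2.7 kcal/mol: by so much this step's barrier moves from B3LYP-D3(BJ)/def2-SVP, 53.4 kcal/mol, to B3LYP-D3(BJ)/def2-TZVP, 50.7 kcal/mol. The class's own record, 161 steps computed alike: a median move of -2.7 kcal/mol, eight of ten from -3.6 kcal/mol to -2.3 kcal/mol: this step lies inside that span. Add the class's median to a barrier at B3LYP-D3(BJ)/def2-SVP: in eight of ten or more of these steps the sum lay within 0.9 kcal/mol of the barrier at B3LYP-D3(BJ)/def2-TZVP; on a next step of the class allow for as much. Tried on this step: 50.7 kcal/mol expected, 50.7 kcal/mol found at B3LYP-D3(BJ)/def2-TZVP: off by 0.0 kcal/mol, inside the allowance. B3LYP-D3(BJ)/def2-TZVP puts this step's barrier too low: on the same geometries ωB97M-V/def2-TZVP gives 59.9 kcal/mol.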